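How far along its path does the saddle point of this step lie, and how does that stand among steps of its kind?

Let us begin with the drawing and read only what it shows: `[CH3:3][OH:8].CC(C)C[C:5](C(F)(F)F)=[O:9]>>[CH2:3]=[O:8].CC(C)C[C@@H:5](C(F)(F)F)[OH:9]`. Two molecules stand on the left. The smaller one, `[CH3:3][OH:8]`, is methanol. Its carbon, C3, carries O8 and three hydrogens, H3 among them, and O8 carries H8. The reacting carbon of methanol therefore bears no carbon group at all. The other molecule, `CC(C)C[C:5](=[O:9])C(F)(F)F`, is a ketone. Its carbonyl carbon, C5, is double-bonded to O9 and has two further neighbours. One is a trifluoromethyl group, with its three fluorine atoms on the carbon next to C5. The other is a methylene carbon joined to a carbon with two methyl groups, and this whole substituent is an isobutyl group. C5 bears no hydrogen on the left of the arrow.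

The step drawn here, read from left to right, is an uncatalysed transfer of two hydrogens from an alcohol to a carbonyl group.

Now follow the labels atom by atom. H3 starts on C3 and ends on C5: the H3-C3 bond breaks and the H3-C5 bond forms. H8 starts on O8 and ends on O9: the O8-H8 bond breaks and the H8-O9 bond forms. Two bonds form and two break, and each of the four is a bond to hydrogen. The two heavy-atom bonds change in the same step. C3-O8 rises to a double bond, and methanol becomes formaldehyde, `[CH2:3]=[O:8]`. C5-O9 drops to a single bond, and the ketone becomes the secondary alcohol `CC(C)C[C@H:5]([OH:9])C(F)(F)F`. In that alcohol C5 carries four different groups: the former H3, the oxygen O9 with the former H8 on it, the trifluoromethyl group and the isobutyl group. The product is drawn with one configuration at C5. The two molecules are separate on both sides of the arrow, and the two hydrogens are all that passes between them.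

Those are the two ends of the path. The question now is where between them the saddle point stands.

How far a bond has come means the share that it has made of its change in Wiberg bond order between the path's two ends; energies are electronic, at B3LYP-D3(BJ)/def2-SVP, in the gas phase, counted from the complex of the two partners. 30.8 kcal/mol is the barrier, +1.7 kcal/mol the reaction energy. The saddle point in numbers: H3-C5 1.34 Å (bond order 0.46), H8-O9 1.20 Å (bond order 0.42), H3-C3 1.35 Å (bond order 0.46) and O8-H8 1.18 Å (bond order 0.45). The 93 steps of its class, computed alike, have a median of 51% for how far the four forming and breaking bonds have come at the saddle point, and eight of ten lie between 48% and 53%; here it is 50% on the mean: this step lies inside that span. Cut in two at their median reaction energy, +5.8 kcal/mol, these steps part so: the less uphill half has its saddle points at a median of 50%, the other half at 52%: in this class the bonds have come less far at the saddle points of the less uphill steps; this step is of the less uphill half. Its class beside two others computed alike, in the order of their median reaction energies; each gives that median and the median of how far the bonds have come at the saddle points: a retro-Diels-Alder loss of carbon dioxide from the bicyclic adduct of a 2-pyrone and an alkyne, 169 steps: -53.1 kcal/mol, 39%; a 1,3-dipolar cycloaddition of a nitrile sulfide to an alkene, 701 steps: -34.9 kcal/mol, 27%; this step's class, 93 steps: +5.8 kcal/mol, 51%. Within 3 points of the median of this step's class: there lie eight of ten or more of its steps, and so much a next step of the class has to allow for; less far the less uphill that next step is. At the more reliable ωB97M-V/def2-TZVP the median reaction energy for the 1,3-dipolar cycloaddition of a nitrile sulfide to an alkene would be about -45 kcal/mol in place of -34.9 kcal/mol.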